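I start with the drawing, before any energy. The first partner is `C[C:7]#[N+:6][N-:4]c1ccccc1`, and it stays the same in all six members. A methyl group sits on C7 and a phenyl ring sits on N4. N6 stands between them. As drawn, C7 is triple-bonded to N6, N6 carries the plus charge and N4 carries the minus charge.

The second partner is an alkyne. In the methylthio member it is `[CH:3]#[C:5]SC`. C3 is its bare end and bears one hydrogen. C5 is its substituted end. I write out the whole change: `C[C:7]#[N+:6][N-:4]c1ccccc1.CS[C:5]#[CH:3]>>CS[c:5]1[n:4](-c2ccccc2)[n:6][c:7](C)[cH:3]1`. I read two new bonds from this. C7 bonds to C3, and N4 bonds to C5. The product `CSc1cc(C)nn1-c1ccccc1` holds a five-membered ring with two adjacent nitrogens. That much is common ground.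

What differs? One group, and it sits directly on a reacting atom. I go through the alkynes one by one: methylthio as above, hydroxymethyl `[CH:3]#[C:5]CO`, bromo `[CH:3]#[C:5]Br`, methoxy `[CH:3]#[C:5]OC`, chloro `[CH:3]#[C:5]Cl`, methyl `[CH:3]#[C:5]C`. I sort them by the atom attached to C5. Methylthio attaches through sulfur and methoxy through oxygen. Hydroxymethyl and methyl attach through carbon, and hydroxymethyl carries its hydroxyl one carbon away from C5. Bromo and chloro attach through the halogen itself. I keep these three pairs in view.

Now the forecaster's reasoning, which I retell before I look at any result. The forecaster reasoned that groups pulling density out of the triple bond should lower the barrier. It reasoned that groups pushing pi density into the triple bond should raise it. The forecaster expected that bromo would come lowest and that chloro would come just above it. The forecaster reasoned that bromine would stabilize the charge developing at C5 better than chlorine. The forecaster expected that methylthio would come next because sulfur should accept density and donate less than oxygen. It expected that hydroxymethyl would fall below methyl because a weak contact between the hydroxyl and the dipole should help. The forecaster expected that methoxy would have the highest barrier because strong pi donation would make the triple bond electron-rich.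

I need a footing for the energies: unless the sentence names something else, read every energy as electronic energy at ωB97M-V/def2-TZVP on geometries from B3LYP-D3(BJ)/def2-SVP in the gas phase and every barrier as measured from the separated molecules.

Now the barriers themselves. The blind forecast that the barriers would rise in the order the bromo member, the chloro member, the methylthio member, the hydroxymethyl member, the methyl member and the methoxy member does not hold: in rising order of the barrier in electronic energy above the separated molecules at ωB97M-V/def2-TZVP//B3LYP-D3(BJ)/def2-SVP in the gas phase: the hydroxymethyl member, 2.0 kcal/mol; the methylthio member, 5.3 kcal/mol; the methoxy member, 6.8 kcal/mol, and the bromo member, 7.1 kcal/mol, and the methyl member, 7.2 kcal/mol, and the chloro member, 7.4 kcal/mol, about the same.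

I write down the spread across the six: a range of 5.4 kcal/mol between the lowest and the highest value of the barrier in electronic energy above the separated molecules at ωB97M-V/def2-TZVP//B3LYP-D3(BJ)/def2-SVP in the gas phase in the series. Beside it goes a range of 8.8 kcal/mol between the lowest and the highest value of the barrier in electronic energy above the separated molecules at B3LYP-D3(BJ)/def2-SVP in the gas phase in the series. One member from that second set goes in my notes: a barrier of -4.8 kcal/mol in electronic energy above the separated molecules at B3LYP-D3(BJ)/def2-SVP in the gas phase for the hydroxymethyl member.

The next quantity is the reaction energy. In rising order of the reaction energy in electronic energy between the separate, relaxed molecules of the two sides at ωB97M-V/def2-TZVP//B3LYP-D3(BJ)/def2-SVP in the gas phase: the methoxy member, -116.8 kcal/mol; the chloro member, -112.8 kcal/mol, and the bromo member, -112.1 kcal/mol, about the same; the hydroxymethyl member, -111.0 kcal/mol; the methylthio member, -107.9 kcal/mol, and the methyl member, -107.6 kcal/mol, about the same.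

Does the reaction energy go along with the barrier here?

Among the six members, in six of the eight pairs that differ in both, the lower barrier in electronic energy above the separated molecules at ωB97M-V/def2-TZVP//B3LYP-D3(BJ)/def2-SVP in the gas phase goes with the higher reaction energy between the separate, relaxed molecules of the two sides, in the other two with the lower; in one further pair the barrier differs though the reaction energy does not.

I turn to the bonds now. Bond orders are Wiberg bond orders in the IAO basis and charges are IAO charges, at B3LYP-D3(BJ)/def2-SVP. I start with the position on the path: the transition state is early in all six members.

I take the methoxy member: C7-C3 stands at 14% of its change in bond order at the transition state of the methoxy member, and N4-C5 stands at 13% of its change in bond order. At the transition state of the methoxy member, C7-C3 and N4-C5 are about equally far along. Then I take chloro: C7-C3 stands at 16% of its change in bond order at the transition state of the chloro member, and N4-C5 stands at 12% of its change in bond order. C7-C3 and N4-C5 are about equally far along at the transition state of the chloro member. The hydroxymethyl member gets its own line: C7-C3 stands at 20% of its change in bond order at the transition state of the hydroxymethyl member, and N4-C5 stands at 11% of its change in bond order.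

Last I look at the atoms, starting with C5, which bears the group. The methylthio member has a charge of -0.19 e on C5 at the reactant end of the path for the methylthio member and then a charge of -0.20 e on C5 at the transition state of the methylthio member. The methoxy member has a charge of 0.16 e on C5 at the reactant end of the path for the methoxy member and then a charge of 0.16 e on C5 at the transition state of the methoxy member. The neighbouring carbon comes next: in rising order of the charge on C3 at the transition state: the methoxy member, -0.36 e; the methyl member, -0.27 e, and the methylthio member, -0.27 e, and the chloro member, -0.26 e, and the bromo member, -0.25 e, and the hydroxymethyl member, -0.25 e, about the same.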